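What do the structures themselves say, and what has to be asked of a calculation? The reactant is `C[CH:7](/[N:8]=[N:1]\O)[CH3:6]`. C7 carries four things: the hydrogen H7, the methyl carbon C6, a second methyl group that keeps its place, and the nitrogen N8. N8 is drawn with a double bond to N1, and N1 bears a hydroxyl group. The products are `C[C-:7]=[N+:8]=[N:1]O` and `[CH4:6]`. Methane leaves, and it is built from two neighbours on one carbon. C7-C6 breaks, C7-H7 breaks, and C6-H7 forms. C7, C6 and H7 are the reacting atoms, so they make up a ring of three atoms at the transition state. In the product as drawn, C7 bears a negative formal charge and N8 a positive one, and C7 has a double bond to N8.

That is all the drawings give. Three questions stay open. How high is the climb? Where along the path does the transition state lie? And how do the three bonds share the work?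

Two conventions have to be fixed, or the numbers mean nothing. On energies: unless something else is named, an energy here is an electronic energy at B3LYP-D3(BJ)/def2-SVP in the gas phase, and a barrier is counted from the minimum at the reactant end of the path. On bonding: by bond order is meant the Wiberg bond order in the IAO basis, by charge the IAO charge.

Now to the path, from the reactant end. What needs to be known at a point near the start of the stretch is where the methyl carbon stands relative to C7 and how tightly H7 is held there. The calculation gives that at 25% of the stretch of the path in which the bonds change the electronic energy at B3LYP-D3(BJ)/def2-SVP in the gas phase is 68.9 kcal/mol above the minimum at the reactant end of the path, with C6-H7 at 1.69 Å (bond order 0.10), C7-H7 at 1.12 Å (0.81), C7-C6 at 2.13 Å (0.65).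

Next comes the question of the summit. According to the calculation, the transition state comes at 40% of the stretch of the path in which the bonds change. Judging its character needs a measure other than position alone, and judged by how far the bond changes have come, the transition state is central. The height of the summit comes out as a barrier of 77.4 kcal/mol in electronic energy above the minimum at the reactant end of the path at B3LYP-D3(BJ)/def2-SVP in the gas phase. A sceptic asks for a second opinion on the same geometries, and the calculation gives a barrier of 85.3 kcal/mol in electronic energy above the minimum at the reactant end of the path at ωB97M-V/def2-TZVP//B3LYP-D3(BJ)/def2-SVP in the gas phase.

What about the sharing of the work at that summit? Of the two breaking bonds, the calculation finds that C7-C6 is further along than C7-H7 at the transition state. Set against the new bond, C7-C6 is further along than C6-H7 at the transition state. As for the path as a whole, along the path the bonds change in one stage.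

One look beyond the summit remains. The thing to watch there is H7, which sits between its old partner C7 and its new partner C6, and the distance of the departing methyl carbon from C7. The calculation gives that at 50% of the stretch of the path in which the bonds change the electronic energy at B3LYP-D3(BJ)/def2-SVP in the gas phase is 75.6 kcal/mol above the minimum at the reactant end of the path, with C6-H7 at 1.19 Å (bond order 0.59), C7-H7 at 1.35 Å (0.34), C7-C6 at 2.24 Å (0.26).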